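`[CH2:4]=[N+:9]=[N-:6].FC(F)[C:7]#[CH:2]>>FC(F)[C:7]1=[CH:2][CH2:4][N:9]=[N:6]1`

`C[CH:4]=[N+:9]=[N-:6].FC(F)[C:7]#[CH:2]>>C[C@@H:4]1[N:9]=[N:6][C:7](C(F)F)=[CH:2]1`

As drawn, from left to right, either reaction is a 1,3-dipolar cycloaddition of a diazo compound to an alkyne.

The hydrogen member and the methyl member share one alkyne, with a terminal carbon C2 bearing hydrogen and an inner carbon C7 bearing a difluoromethyl group, and one diazo unit, the chain C4, N9, N6, with N9 as its central atom. The hydrogen member starts from diazomethane, the methyl member from diazoethane. In both, two bonds form, C4-C2 and N6-C7, and none breaks. C4-N9 drops to a single bond, and C2-C7, a triple bond as drawn, is a double bond in the product. The one group that is changed stands on C4: a hydrogen in the hydrogen member, a methyl group in the methyl member, directly on an atom that gains a bond. Each product is a five-membered ring of C7, C2, C4, N9 and N6, carrying the difluoromethyl group on C7; in the methyl member's product C4 is a stereocentre, drawn as one configuration.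

All barriers here are electronic energies in the gas phase; either member's barrier starts from the separated molecules; both levels use one set of geometries, optimised at B3LYP-D3(BJ)/def2-SVP; which barrier is the lower is said only for gaps over 1.0 kcal/mol. The hydrogen member comes to a barrier of 14.1 kcal/mol at B3LYP/def2-SVP, the methyl member to one of 12.5 kcal/mol; the gap is 1.6 kcal/mol, and the lower barrier is the methyl member's. At B3LYP-D3(BJ)/def2-SVP the calculation gives 9.6 kcal/mol for the hydrogen member and 7.2 kcal/mol for the methyl member; the gap is 2.4 kcal/mol, and the lower barrier is the methyl member's. The change from B3LYP/def2-SVP to B3LYP-D3(BJ)/def2-SVP moves the hydrogen member's barrier by -4.5 kcal/mol and the methyl member's by -5.3 kcal/mol; the methyl member's barrier less the hydrogen member's makes a gap of -1.6 kcal/mol before the change and of -2.4 kcal/mol after, a move of 0.8 kcal/mol. Across 327 counted pairs of 313 reactions in this class, 6.9 kcal/mol is the median size of a barrier's move and 0.7 kcal/mol that of a gap's; eight of ten gaps move by 1.8 kcal/mol or less; the order that is called at B3LYP/def2-SVP, in 238 pairs, stands at B3LYP-D3(BJ)/def2-SVP in 184, is turned round in 11 and is too close to call in 43; the count takes in this pair too. As for a further pair of this class, the gap at B3LYP-D3(BJ)/def2-SVP is usually found within 1.8 kcal/mol of the gap at B3LYP/def2-SVP; the barriers themselves move at least twice as far: 6.9 kcal/mol in the median against 0.7 kcal/mol; these numbers are on the change of level alone, not on how true either level is. With 0.8 kcal/mol, the move of this pair's gap lies within the allowance of 1.8 kcal/mol; the methyl member has the lower barrier at B3LYP/def2-SVP and at B3LYP-D3(BJ)/def2-SVP alike: the order holds.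

How often such an estimate holds was counted on some computed cases of the class; for further cases it may hold less often.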